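`O=[C:9]1[CH2:8][C@H:3](c2ccc(Br)cc2)[O:6]1>>O=[C:9]=[O:6].Brc1ccc([CH:3]=[CH2:8])cc1`

`O=[C:9]1[CH2:8][C@H:3](c2c(F)c(F)c(F)c(F)c2F)[O:6]1>>O=[C:9]=[O:6].Fc1c(F)c(F)c([CH:3]=[CH2:8])c(F)c1F`

The two reactions drawn here belong to one class: read from left to right, each is a loss of carbon dioxide from a beta-lactone ([2+2] cycloreversion to an alkene).

The single change between the two structures is the aryl group on C3: a 4-bromophenyl group in the 4-bromophenyl member, a pentafluorophenyl group in the pentafluorophenyl member. Every other atom of the two drawings is identical. Each reactant is a beta-lactone, a four-membered cyclic ester. Around the ring, the carbonyl carbon C9 is bonded to the methylene carbon C8, C8 to the methine carbon C3, C3 to the ring oxygen O6, and O6 back to C9. In both reactions C8-C9 breaks and C3-O6 breaks. C8-C3 rises to a double bond, and O6-C9 rises to a double bond. The aryl group is attached directly to C3, an atom that loses its bond to O6. In the 4-bromophenyl group the bromine sits on the ring carbon opposite the one bonded to C3, and the remaining four ring positions carry hydrogen. In the pentafluorophenyl group all five positions carry fluorine, two of them on the carbons next to the one bonded to C3. The products are carbon dioxide, which holds C9 and O6, and an alkene, whose C8 is a methylene end and whose C3 keeps the aryl group of its member.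

A barrier means, for both members, the height above the reactant at its lowest located minimum; every barrier below is an electronic energy at B3LYP-D3(BJ)/def2-SVP; each structure is the one optimised in the gas phase, with the solvent model added by a single-point calculation; gaps of 1.0 kcal/mol or less are left uncalled. The 4-bromophenyl member comes to a barrier of 32.0 kcal/mol in the gas phase, the pentafluorophenyl member to one of 34.1 kcal/mol; the gap is 2.1 kcal/mol, and the lower barrier is the 4-bromophenyl member's. In a conductor-like polarizable continuum model of acetonitrile the barrier is 26.2 kcal/mol for the 4-bromophenyl member and 30.4 kcal/mol for the pentafluorophenyl member; the gap is 4.2 kcal/mol, and the lower barrier is the 4-bromophenyl member's. With the change of medium the 4-bromophenyl member's barrier moves by -5.8 kcal/mol and the pentafluorophenyl member's by -3.7 kcal/mol; the pentafluorophenyl member's barrier less the 4-bromophenyl member's makes a gap of +2.1 kcal/mol before the change and of +4.2 kcal/mol after, a move of 2.1 kcal/mol. Over 196 counted pairs, made of 106 reactions of this class, a single barrier moves by a median of 4.3 kcal/mol, the gap of a pair by a median of 1.4 kcal/mol, signs left aside; eight of ten gaps stay within 3.1 kcal/mol; 151 of the pairs have a gap that is called in the gas phase: in the conductor-like model of acetonitrile the order is kept in 140 of these, turned round in none and too close to call in 11; this pair is among those counted. Turning to a further pair of the class, the gap in the gas phase stands for the gap in the conductor-like model of acetonitrile, give or take 3.1 kcal/mol in eight cases of ten; a barrier by itself moves by 4.3 kcal/mol in the median, at least twice as far as a gap (1.4 kcal/mol); these numbers are on the change of medium alone, not on how true the continuum model is. The gap of this pair moves by 2.1 kcal/mol, which lies within the 3.1 kcal/mol that covers eight cases of ten; and the order stands: the lower barrier is the 4-bromophenyl member's in the gas phase and in the conductor-like model of acetonitrile.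

How often such an estimate holds was counted on some computed cases of the class; for further cases it may hold less often.

Outside that comparison, on the same geometries, the more reliable ωB97M-V/def2-TZVP gives gas-phase barriers of 39.2 kcal/mol for the 4-bromophenyl member and 41.4 kcal/mol for the pentafluorophenyl member.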